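`C[c:6]1[n:4][n:3][n:9](-c2ccc(-c3ccccn3)cc2)[n:2]1`

A methyl group sits on C6, and an aryl group sits on N9: a benzene ring that carries a pyridine ring at its para position. C6 and N9 belong to a five-membered ring of one carbon and four nitrogens, with N2 between them on one side and N3 and N4 on the other. The step as drawn is `C[c:6]1[n:4][n:3][n:9](-c2ccc(-c3ccccn3)cc2)[n:2]1>>C[C:6]#[N+:2][N-:9]c1ccc(-c2ccccn2)cc1.[N:4]#[N:3]`. Two bonds break, C6-N4 and N9-N3, and N3 and N4 leave as dinitrogen. The step drawn here, read from left to right, is a loss of dinitrogen from a 2,5-disubstituted tetrazole to a nitrile imine.

From these structures alone, what would the climb cost? The forecaster reasoned that opening the ring would give up the stabilisation of the tetrazole. The forecaster expected the triple bond of dinitrogen to pay back against that cost. It also expected the nitrile imine to be a high-energy dipole. The forecaster judged that the balance in electronic energy would stay uphill. It reasoned that the aryl group on N9 would spread the negative charge there, which would ease both the barrier and the reaction energy. The forecaster expected the barrier to stand above the reaction energy because the ring stabilisation would go before the dinitrogen bond was complete.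

Now for the numbers. Throughout, energies are given in electronic energy at ωB97M-V/def2-TZVP//B3LYP-D3(BJ)/def2-SVP in the gas phase, unless something else is named, and a barrier is counted from the reactant at its lowest located minimum. For this step the calculation finds a barrier in electronic energy above the reactant at its lowest located minimum at ωB97M-V/def2-TZVP//B3LYP-D3(BJ)/def2-SVP in the gas phase that comes to 46.7 kcal/mol. The blind forecast of 45.0 kcal/mol for the barrier in electronic energy above the reactant at its lowest located minimum at ωB97M-V/def2-TZVP//B3LYP-D3(BJ)/def2-SVP in the gas phase was 1.7 kcal/mol too low, which counts as a hit.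

Next come the same geometries at other levels. With the saddle point and the minima on both sides kept as optimised at B3LYP-D3(BJ)/def2-SVP, the barrier in electronic energy above the reactant at its lowest located minimum in the gas phase comes to 38.8 kcal/mol at B3LYP-D3(BJ)/def2-SVP, 38.3 kcal/mol at B3LYP-D3(BJ)/6-31G(d), 45.2 kcal/mol at M06-2X/def2-TZVP, 49.6 kcal/mol at ωB97X-D/def2-SVP and 46.7 kcal/mol at ωB97M-V/def2-TZVP. Starting from the geometry's own level, in electronic energy in the gas phase, the change from B3LYP-D3(BJ)/def2-SVP to B3LYP-D3(BJ)/6-31G(d)//B3LYP-D3(BJ)/def2-SVP moves the barrier, counted from the reactant at its lowest located minimum, by 0.5 kcal/mol, which counts as about the same. Next, in electronic energy in the gas phase, the change from B3LYP-D3(BJ)/def2-SVP to M06-2X/def2-TZVP//B3LYP-D3(BJ)/def2-SVP raises the barrier, counted from the reactant at its lowest located minimum, by 6.5 kcal/mol. In electronic energy in the gas phase, the change from B3LYP-D3(BJ)/def2-SVP to ωB97X-D/def2-SVP//B3LYP-D3(BJ)/def2-SVP raises the barrier, counted from the reactant at its lowest located minimum, by 10.8 kcal/mol.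

Four continuum solvent settings remain. Going from the gas phase to a conductor-like polarizable continuum model of acetonitrile at B3LYP-D3(BJ)/def2-SVP, in electronic energy, moves the barrier, counted from the reactant at its lowest located minimum, by 0.8 kcal/mol, which counts as about the same. Going from the gas phase to the SMD (solvation model based on density) continuum model of acetonitrile at B3LYP-D3(BJ)/def2-SVP, in electronic energy, raises the barrier, counted from the reactant at its lowest located minimum, by 1.5 kcal/mol. Going from the gas phase to a conductor-like polarizable continuum model of toluene at B3LYP-D3(BJ)/def2-SVP, in electronic energy, moves the barrier, counted from the reactant at its lowest located minimum, by 0.5 kcal/mol, which counts as about the same. Going from the gas phase to the SMD (solvation model based on density) continuum model of toluene at B3LYP-D3(BJ)/def2-SVP, in electronic energy, raises the barrier, counted from the reactant at its lowest located minimum, by 1.2 kcal/mol.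

Where does the step lead? The path ends with a 20.0 kcal/mol reaction energy in electronic energy between the minima at the two ends of the path at ωB97M-V/def2-TZVP//B3LYP-D3(BJ)/def2-SVP in the gas phase. The step has a 17.9 kcal/mol reaction energy in electronic energy between the minima at the two ends of the path at B3LYP-D3(BJ)/def2-SVP in the gas phase. The calculation adds a 22.3 kcal/mol reaction energy in electronic energy between the separate, relaxed molecules of the two sides at ωB97M-V/def2-TZVP//B3LYP-D3(BJ)/def2-SVP in the gas phase. The blind forecast of 22.0 kcal/mol for the reaction energy in electronic energy between the separate, relaxed molecules of the two sides at ωB97M-V/def2-TZVP//B3LYP-D3(BJ)/def2-SVP in the gas phase was 0.3 kcal/mol too low, which counts as a hit.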